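On seeing the two structures, the forecaster pictured a cycloaddition in which the four ring carbons of the furan would serve as the diene and the carbon-carbon double bond of the enal would serve as the two-atom component. The reaction as drawn is `CS[c:9]1o[cH:7][cH:2][cH:5]1.C[C:4](C=O)=[CH2:3]>>CS[C@:9]12O[C@H:7]([CH:2]=[CH:5]1)[C@:4](C)(C=O)[CH2:3]2`. To fix the names, partner A is `CS[c:9]1[cH:5][cH:2][cH:7]o1`, which bears C2, C5, C7 and C9, and partner B is `[CH2:3]=[C:4](C)C=O`, which bears C3 and C4. In the drawn structures C9 carries the methylthio group and C7 a hydrogen, and the ring oxygen joins these two carbons. C4 carries a methyl group and the aldehyde group, while C3 is a methylene end. C9-C3 forms and C7-C4 forms, and the reacting atoms make up a ring of six atoms at the transition state, which has the endo shape, with the aldehyde carbonyl group s-cis to the reacting C3-C4 double bond.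

The forecaster reasoned that the lone pairs of the sulfur substituent should make the ring a readier nucleophile and should bring the barrier down. It reasoned that the aldehyde group should draw electrons from the alkene and should help in the same direction. Against this, the forecaster argued that C4 and C9 would both end up without hydrogen, and that the furan would have to give up its cyclic stabilisation. From these opposing effects it expected a barrier that stays well clear of an easy reaction.

On the two new bonds, the forecaster thought that C3 should be the electrophilic end of the enal and, mistakenly, that C9 should be the carbon pushed forward by sulfur, whose donation in fact makes the far carbon, C7, the nucleophilic end of the diene. On the forecaster's premise, the bond between C3 and C9 was expected to be the tighter one at the saddle point. The forecaster judged that C4 would be the less electrophilic and more heavily substituted carbon, so that its bond to C7 should still be long there. With one bond on its way, the other open and the furan only partly changed, the forecaster concluded that the transition state should be central.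

The geometry comes first. In the optimised saddle point one finds C9-C3 measuring 1.92 Å at the transition state, against C9-C3 measuring 1.56 Å at the product end of the path. For this bond, the blind forecast of 2.12 Å for C9-C3 at the transition state is 0.20 Å longer than the calculated value. The second contact appears as C7-C4 measuring 2.46 Å, and the path ends with C7-C4 measuring 1.60 Å at the product end of the path. The blind forecast of 2.50 Å for C7-C4 at the transition state is 0.04 Å longer than the calculated value and counts as a hit.

How far each bond has come is a matter of bond orders, and a convention is needed: by bond order is meant the Wiberg bond order in the IAO basis, by charge the IAO charge, at B3LYP-D3(BJ)/def2-SVP. On that measure C9-C3 has made 58% of its change in bond order at the transition state, whereas C7-C4 has made 27% of its change in bond order. Within the former diene the calculation shows C9-C5 with a bond order of 1.20, C2-C7 with a bond order of 1.34 and C5-C2 with a bond order of 1.55. Across both new bonds, the two forming bonds have made 42% of their change in bond order on average. As to where the saddle point lies between the two ends, the blind forecast that the transition state would be central holds: the transition state is central.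

Electron flow between the fragments is also available from the same analysis: partner A has given up 0.19 e of charge at the transition state. The frontier orbitals give the matching pairing, since the gap from the HOMO of partner A to the LUMO of partner B at B3LYP-D3(BJ)/def2-SVP, 4.1 eV, is smaller than the gap from the HOMO of partner B to the LUMO of partner A at B3LYP-D3(BJ)/def2-SVP, 6.8 eV.

The energies remain, and they need their own convention: unless something else is named, an energy here is an electronic energy at ωB97X-D/def2-SVP on geometries from B3LYP-D3(BJ)/def2-SVP in the gas phase, and a barrier is counted from the separated molecules. The price of reaching the saddle-point geometry is split between the fragments, and the electronic distortion energy of partner B at B3LYP-D3(BJ)/def2-SVP in the gas phase, 17.0 kcal/mol, is smaller than that of partner A, 21.2 kcal/mol. Set against these costs is an electronic interaction energy of -21.2 kcal/mol between the two distorted partners at the transition state at B3LYP-D3(BJ)/def2-SVP in the gas phase. The continuum treatment of a polar medium was tested as well, and going from the gas phase to the SMD (solvation model based on density) continuum model of acetonitrile at B3LYP-D3(BJ)/def2-SVP, in electronic energy, moves the barrier, counted from the separated molecules, by 0.6 kcal/mol, which counts as about the same. The product side is reached with a reaction energy in electronic energy between the separate, relaxed molecules of the two sides at ωB97X-D/def2-SVP//B3LYP-D3(BJ)/def2-SVP in the gas phase that comes to -11.9 kcal/mol. The height of the saddle point depends on the functional and basis set chosen: with the saddle point and the minima on both sides kept as optimised at B3LYP-D3(BJ)/def2-SVP, the barrier in electronic energy above the separated molecules in the gas phase comes to 16.9 kcal/mol at B3LYP-D3(BJ)/def2-SVP, 21.4 kcal/mol at B3LYP-D3(BJ)/def2-TZVP, 22.1 kcal/mol at M06-2X/def2-TZVP, 13.7 kcal/mol at PBE0-D3(BJ)/def2-SVP and 20.0 kcal/mol at ωB97X-D/def2-SVP. On the barrier, the blind forecast of 24.0 kcal/mol for the barrier in electronic energy above the separated molecules at ωB97X-D/def2-SVP//B3LYP-D3(BJ)/def2-SVP in the gas phase lies 4.0 kcal/mol over the calculated value.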